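`O=[C:2]=[CH:1]F.CC(C)[CH:6]=[O:8]>>CC(C)[C@H:6]1[C@@H:1](F)[C:2](=O)[O:8]1`

`CS[CH:1]=[C:2]=O.CC(C)[CH:6]=[O:8]>>CS[C@H:1]1[C:2](=O)[O:8][C@H:6]1C(C)C`

Read from left to right, both reactions drawn here are of one class: each is a [2+2] cycloaddition of a ketene with a carbonyl compound to a beta-lactone.

One group separates the two structures: C1 of the ketene carries a fluorine atom in the fluoro member and a methylthio group, attached through sulfur, in the methylthio member. The rest of the two drawings is identical. Each ketene is a short chain in which C2 stands double-bonded to C1 on one side and to the ketene oxygen on the other, and C1 also carries one hydrogen. The partner in both members is isobutyraldehyde, whose C6 is double-bonded to O8 and carries one hydrogen and an isopropyl group. Two bonds form in both members: C1-C6 joins the substituted ketene carbon to the aldehyde carbon, and C2-O8 joins the carbon bearing the ketene oxygen to the aldehyde oxygen. C1-C2 drops to a single bond, and C6-O8 drops to a single bond. No bond breaks outright. The changed group sits directly on C1, one end of the new C1-C6 bond. Each product is a beta-lactone, a four-membered ring of three carbons and one oxygen. Its ring runs through C1, C2, O8 and C6, with C2 as the carbonyl carbon, the isopropyl group on C6, and fluorine or the methylthio group on C1.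

The two barriers have the same kind of zero: the separated molecules; which barrier is the lower is said only for gaps over 1.0 kcal/mol; the energies in both media rest on the geometries optimised in the gas phase; all barriers here are electronic energies from one level, B3LYP-D3(BJ)/def2-SVP.

In the gas phase, the fluoro member has a barrier of 12.6 kcal/mol and the methylthio member one of 17.0 kcal/mol: the two lie 4.4 kcal/mol apart, and the fluoro member has the lower barrier.

The fluoro member comes to a barrier of 12.5 kcal/mol in a conductor-like polarizable continuum model of toluene, the methylthio member to one of 17.2 kcal/mol; the gap is 4.7 kcal/mol, and the lower barrier is the fluoro member's.

The barriers move by -0.1 kcal/mol for the fluoro member and by +0.2 kcal/mol for the methylthio member between the gas phase and the conductor-like model of toluene; the methylthio member's barrier less the fluoro member's makes a gap of +4.4 kcal/mol before the change and of +4.7 kcal/mol after, a move of 0.3 kcal/mol.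

Over 458 counted pairs, made of 356 reactions of this class, a gap moves by 0.3 kcal/mol in the median where a barrier moves by 0.5 kcal/mol (sizes alone), and by 0.7 kcal/mol or less in eight pairs of ten; among the 335 pairs with a called gap in the gas phase the order is the same in the conductor-like model of toluene for 318, the other way round for none and too close to call for 17; this pair is one of those counted.

Where a further pair of the class comes in, carry the gap over from the gas phase to the conductor-like model of toluene unchanged and allow 0.7 kcal/mol, which covers eight cases of ten; a barrier by itself moves by 0.5 kcal/mol in the median, more than a gap (0.3 kcal/mol) but less than twice as far; these numbers leave aside how near the continuum model comes to the truth.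

Worked on this pair: a move of 0.3 kcal/mol, within the allowance of 0.7 kcal/mol; and the order stands: the lower barrier is the fluoro member's in the gas phase and in the conductor-like model of toluene.

How often such an estimate holds was counted on some computed cases of the class; for further cases it may hold less often.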